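The bonds to be made and broken are read from the labelled reaction `C[C:4]([CH:8]=[CH2:2])=[CH2:1].c1csc([CH:7]=[O:9])c1>>C[C:4]1=[CH:8][CH2:2][C@H:7](c2cccs2)[O:9][CH2:1]1`. As drawn, from left to right, this step is a hetero-Diels-Alder reaction of a diene with a heterodienophile. The diene `[CH2:2]=[CH:8][C:4](=[CH2:1])C` is isoprene: C1 and C2 are its two methylene ends, and C4 and C8 are its two inner carbons. C4 bears the methyl group and no hydrogen, while C8 bears one hydrogen. Double bonds join C4 to C1 and C8 to C2, and a single bond joins C4 to C8. The heterodienophile `[O:9]=[CH:7]c1cccs1` is the aldehyde of thiophene. C7 is its formyl carbon, which bears one hydrogen and is joined to the ring carbon next to sulfur, and O9 is its formyl oxygen, double-bonded to C7. No bond of the thiophene ring stands among the changes. Two bonds form: C2-C7 joins the methylene end on C8 to the formyl carbon, and C1-O9 joins the methylene end on the methyl-bearing C4 to the formyl oxygen. No bond breaks outright. C4-C1 drops to a single bond, as do C2-C8 and C7-O9, and C8-C4 rises to a double bond. The product `C[C:4]1=[CH:8][CH2:2][C@H:7](c2cccs2)[O:9][CH2:1]1` holds a new ring of six atoms, five carbons and one oxygen, with its one double bond between C4 and C8. The methyl group stays on C4, O9 is now an ether oxygen between C1 and C7, and C7 bears the thienyl group and one hydrogen as a stereocentre, drawn as a single configuration. On geometries from B3LYP-D3(BJ)/def2-SVP throughout: electronic energies in the gas phase, with barriers from the separated molecules. This step's numbers are for its exo transition state, which lies above the endo one. At B3LYP-D3(BJ)/def2-SVP this step's barrier is 24.0 kcal/mol, at ωB97M-V/def2-TZVP 30.1 kcal/mol: a move by +6.1 kcal/mol. Its class, 638 steps computed alike, has a median of +5.2 kcal/mol for that change, with eight of ten from +1.3 kcal/mol to +9.4 kcal/mol: this step lies inside that span. Add the class's median to a barrier at B3LYP-D3(BJ)/def2-SVP: in eight of ten or more of these steps the sum lay within 4.2 kcal/mol of the barrier at ωB97M-V/def2-TZVP; on a next step of the class allow for as much. Tried on this step: 29.2 kcal/mol expected, 30.1 kcal/mol found at ωB97M-V/def2-TZVP: off by 0.9 kcal/mol, inside the allowance.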